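Four atoms make up the ring at the saddle point of `C=[C:9](C)[NH2:3].C[C:1](N)=[CH2:5]>>C=[C:9](C)[CH2:5][C:1](C)(N)[NH2:3]`: C1, C5, C9 and N3. Let us walk round it on the board. We start from two copies of one molecule, `C=C(C)N`. In one copy, N3 is bonded to C9, which also carries a methyl group and a methylene end. In the other copy, C1 carries a methyl group and an amino group and is doubly bonded to C5. Around the ring, C5-C9 forms, C1-N3 forms, C9-N3 breaks and C1-C5 drops to a single bond. In the product, `C=[C:9](C)[CH2:5][C:1](C)(N)[NH2:3]`, C1 bears two amino groups and a methyl group, and C5 links it to C9, which keeps its double bond to its methylene end.

The saddle point and the minima on both sides are optimised at B3LYP-D3(BJ)/def2-SVP in the gas phase. Every other level is a single point on those structures. Two questions now stand on the board. How high is the barrier for this step? And how far does that number differ from level to level? Energies are given in electronic energy at B3LYP-D3(BJ)/def2-SVP in the gas phase, unless something else is named, and a barrier is counted from the separated molecules.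

We take the differences before the barriers. We begin with the level that shares its basis set with the geometry's own level. Set against B3LYP-D3(BJ)/def2-SVP, B3LYP/def2-SVP//B3LYP-D3(BJ)/def2-SVP raises the barrier, counted from the separated molecules, by 7.3 kcal/mol, both in electronic energy in the gas phase. Next comes a level with another functional and another basis set. Set against B3LYP-D3(BJ)/def2-SVP, M06-2X/def2-TZVP//B3LYP-D3(BJ)/def2-SVP raises the barrier, counted from the separated molecules, by 5.5 kcal/mol, both in electronic energy in the gas phase.

Now we write down the barriers themselves, starting from the geometry's own level and keeping the same order. Keeping the structures of the saddle point and of the minima on both sides as B3LYP-D3(BJ)/def2-SVP gave them, the barrier in electronic energy above the separated molecules in the gas phase is 58.2 kcal/mol at B3LYP-D3(BJ)/def2-SVP, 65.5 kcal/mol at B3LYP/def2-SVP and 63.7 kcal/mol at M06-2X/def2-TZVP.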